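Look at what sits on the reacting atoms in `[cH:6]1[cH:7][n:5][n:9][cH:4][n:1]1.CC(C)[C:3](C)=[CH2:8]>>CC(C)[C@@:3]1(C)[C@H:4]2[N:9]=[N:5][C@H:7]([CH:6]=[N:1]2)[CH2:8]1`. Take the alkene to begin with. What is on C8? Two hydrogens and nothing else, so that carbon is a plain methylene end. And on C3? A methyl group and an isopropyl group, so all the branching of this partner stands at that one carbon.

Now turn to the other partner, a triazine: a six-membered ring of three nitrogens and three carbons, each carbon bearing one hydrogen. Where are the nitrogens? N5 and N9 are neighbours, and N1 stands apart, joined to C4 and C6. So C4 has two nitrogen neighbours, N9 and N1, whereas C7 has one nitrogen neighbour, N5, and one carbon neighbour, C6. Notice also that C4 and C7 stand opposite each other in the ring, with two ring atoms between them on either path: N9 and N5 on one, N1 and C6 on the other.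

Which bonds must form? Two of them, C7-C8 and C4-C3. The methylene end goes to C7, and the carbon with the two groups goes to C4. What do you get? You get `CC(C)[C@:3]1(C)[CH2:8][C@H:7]2[CH:6]=[N:1][C@@H:4]1[N:9]=[N:5]2`, a bicycle with C4 and C7 as its bridgeheads, each still carrying its hydrogen. Three bridges of two atoms join them: N5 and N9, N1 and C6, C3 and C8. As drawn, the product has its double bonds at N5-N9 and C6-N1, and C3 has four carbon neighbours. How high is the barrier on the way to this bicycle?

Each number in a solvent rests on single points at the gas-phase geometries, in electronic energy at B3LYP-D3(BJ)/def2-SVP, and is set against the gas phase; the barrier is counted from the complex of the two partners; up to 0.5 kcal/mol counts as about the same. For the step that joins C7 to C8 and C4 to C3, the calculation finds a barrier of 24.8 kcal/mol in the gas phase. Acetonitrile lowers the barrier by 0.6 kcal/mol in the conductor-like model and lowers it by 0.1 kcal/mol in SMD: the second counts as about the same as in the gas phase. The isopropyl group on C3 comes through the step untouched. Toluene lowers the barrier by 0.3 kcal/mol in the conductor-like model and raises it by 0.5 kcal/mol in SMD: both count as about the same as in the gas phase. In the conductor-like model the barrier comes out about the same in acetonitrile and in toluene: 0.3 kcal/mol apart. C8 keeps both of its hydrogens in the product. By charge is meant the IAO charge. The labelled atoms are C4, N9, N5, C7, C6 and N1 of the triazine ring and C3 and C8 of the alkene: C7-C8 and C4-C3 form, C8-C3 drops to a single bond, N5-N9 and C6-N1 rise to double bonds, and C7-N5, N9-C4, C6-C7 and C4-N1 drop to single bonds. The labelled atoms bear about as much charge, whatever its sign, at the transition state as at the reactant end of the path. Take 100 steps computed alike whose labelled atoms bear about as much charge, signs aside, at the transition state: acetonitrile in the conductor-like model lowers the barrier in 48 of them, leaves it about the same in 35 and raises it in 17; this step is among the 48 with the lower barrier; in SMD acetonitrile leaves this step's barrier about the same.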